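Methyl groups sit at three places around the reacting atoms of `Cc1cccc[c:6]1[O:1]/[C:2](C)=[N:4]/C>>Cc1cccc[c:6]1[N:4](C)[C:2](C)=[O:1]`: on the ring carbon next to C6, on C2 and on N4. As drawn, from left to right, this step is a Chapman rearrangement. The molecule on the left is an aryl imidate, in which O1 joins C6 of the benzene ring to C2, and C2 carries a double bond to N4. The molecule on the right is a tertiary amide of the same atomic composition, in which N4 joins C6 of that ring to C2, and O1 is the carbonyl oxygen on C2. On the product side C6-N4 is a new bond, and C6-O1 is gone. O1-C2 rises to a double bond, and C2-N4 drops to a single bond. The other ring carbon next to C6 bears a hydrogen atom. N4 has no hydrogen on either side of the drawing, and neither does O1. C2 and its methyl group make up an acetyl group on N4 in the product. The class is one in which one molecule becomes another; a single level serves throughout, B3LYP-D3(BJ)/def2-SVP in the gas phase, for geometries and harmonic frequencies too; both reaction energies are differences between the reactant and the product, each at its lowest located minimum, product side less reactant side. For this step the calculation gives a reaction energy of -20.8 kcal/mol in electronic energy and of -20.3 kcal/mol with zero-point energy: its correction is +0.5 kcal/mol. Zero-point energy is what vibrations hold even at absolute zero; as many molecules leave as entered, and what changes is how stiff the vibrations are. Taking every class together, over 14,077 computed steps in which one molecule becomes another, none larger than 26 non-hydrogen atoms, the median correction is 0.0 kcal/mol, four in five from -0.9 kcal/mol to +1.8 kcal/mol; for any such step of a class not counted here the electronic reaction energy stands as the estimate; margin 1.8 kcal/mol. Within the class, over 151 counted steps, the correction has its median at +0.6 kcal/mol; +0.3 kcal/mol to +0.8 kcal/mol holds four of five; the step told here stands inside that range. On a further step of the class the estimate of the reaction energy with zero-point energy is its electronic reaction energy plus 0.6 kcal/mol, give or take 0.3 kcal/mol, as far as that range reaches from the median; a margin here is on the correction alone, not on the reaction energy's own accuracy. This step by the coarser rule: -20.8 kcal/mol unchanged, against -20.3 kcal/mol from the calculation, a gap of 0.5 kcal/mol, inside that rule's margin of 1.8 kcal/mol. The class's rule yields -20.8 kcal/mol plus 0.6 kcal/mol, that is -20.2 kcal/mol, and leaves 0.1 kcal/mol to the computed -20.3 kcal/mol: inside the class's margin of 0.3 kcal/mol; the nearer estimate is the class's.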